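`CC(=O)C[N+:5]([B-:3](F)(F)[CH2:6][CH:8]=[CH2:2])=[CH2:7]`

C2-C7 must form and C6-B3 must break in `CC(=O)C[N+:5]([B-:3](F)(F)[CH2:6][CH:8]=[CH2:2])=[CH2:7]>>CC(=O)C[N:5]([B:3](F)F)[CH2:7][CH2:2][CH:8]=[CH2:6]`: how high is the barrier of this step, and what does it say for a next step of its class?

The step drawn here, read from left to right, is a transfer of the allyl group from boron to the imine carbon within the adduct of an allylborane with an imine, over a ring of six, giving an aminoborane.

The reactant `[CH2:2]=[CH:8][CH2:6][B-:3](F)(F)[N+:5](=[CH2:7])CC(C)=O` has a formal negative charge on B3 and a formal positive charge on N5. B3 bears two fluorines, N5 and the allyl methylene C6. The allyl group runs from C6 through C8 to the terminal methylene C2, with its double bond between C8 and C2. N5 is doubly bonded to the methylene carbon C7 and also carries a methylene joined to an acetyl group. C8-C6 rises to a double bond. C2-C8 drops to a single bond. N5-C7 drops to a single bond. At the saddle point, B3, N5, C7, C2, C8 and C6 form a ring of six atoms in a chair. The product `[CH2:6]=[CH:8][CH2:2][CH2:7][N:5](CC(C)=O)[B:3](F)F` has no formal charges: B3 now bears only two fluorines and N5, and C7 links N5 to a chain ending in the new terminal double bond between C8 and C6.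

On geometries from B3LYP-D3(BJ)/def2-SVP throughout: electronic energies in the gas phase, with barriers from the reactant at its lowest located minimum. This step's barrier is 4.4 kcal/mol at B3LYP-D3(BJ)/def2-SVP and 8.0 kcal/mol at ωB97M-V/def2-TZVP: it moves by +3.6 kcal/mol. In its class the 192 steps computed alike have a median move of +3.8 kcal/mol; eight of ten of those steps lie between +2.8 kcal/mol and +4.7 kcal/mol: this step lies inside that span. The ωB97M-V/def2-TZVP barrier of a next step computed alike is estimated from its B3LYP-D3(BJ)/def2-SVP barrier by adding the class's median, and 1.0 kcal/mol is the allowance: it held in eight of ten or more of these steps. If nothing is added, this step's barrier at B3LYP-D3(BJ)/def2-SVP is 3.6 kcal/mol off the one at ωB97M-V/def2-TZVP; with the median added the sum reads 8.2 kcal/mol and misses by 0.2 kcal/mol: within the allowance. This step belongs to the 192 steps counted.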